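The step is drawn as `O=C[C:2]([CH:5]=[CH2:7])=[CH2:3].C[C:9](c1ccco1)=[S:1]>>C[C@:9]1(c2ccco2)[CH2:7][CH:5]=[C:2](C=O)[CH2:3][S:1]1`. Partner A is `[CH2:7]=[CH:5][C:2](=[CH2:3])C=O`, which bears C2, C3, C5 and C7, and partner B is `C[C:9](=[S:1])c1ccco1`, which bears S1 and C9. On partner A a formyl group sits on C2, an inner carbon of the chain C3, C2, C5, C7, while C3 and C7 are unsubstituted methylene ends. On partner B, C9 carries a methyl group and a furan ring, and it is doubly bonded to S1. The step drawn here, read from left to right, is a hetero-Diels-Alder reaction of a diene with a thiocarbonyl compound. Two bonds form, C7-C9 and C3-S1, and they close a six-membered ring that contains sulfur. C5-C2 rises to a double bond, while C7-C5, C2-C3 and C9-S1 each drop to a single bond.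

The next matter is the path between these structures. The bond orders are of Wiberg's kind, in the IAO basis and the charges are IAO charges, at B3LYP-D3(BJ)/def2-SVP. Which of the two new bonds has come further at the saddle point, and where on the path does that point lie? The optimised endo structure has C7-C9 at 2.52 Å and C3-S1 at 2.01 Å at the transition state. On the measure of bond order, C7-C9 stands at 24% of its change in bond order, and C3-S1 stands at 78% of its change in bond order. Along the path C7-C9 lags behind C3-S1. The path runs in one stage, and the saddle point is central.

Which partner gives up electrons on the way to the saddle point? Partner B has given up 0.16 e of charge at the transition state, and partner A has taken up 0.16 e of charge at the transition state. Among the frontier orbitals, the gap from the HOMO of partner B to the LUMO of partner A at B3LYP-D3(BJ)/def2-SVP, 3.7 eV, is smaller than the gap from the HOMO of partner A to the LUMO of partner B at B3LYP-D3(BJ)/def2-SVP, 4.5 eV.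

Bending the partners into shape has a price, and energies now enter. The setting, unless another is named: free energy (harmonic, 1 atm), B3LYP-D3(BJ)/def2-TZVP//B3LYP-D3(BJ)/def2-SVP, the gas phase, with a barrier measured from the separated molecules. What does each partner pay for its shape? The electronic distortion energy of partner A at B3LYP-D3(BJ)/def2-SVP in the gas phase, 28.4 kcal/mol, is larger than that of partner B, 8.0 kcal/mol. Opposite these costs stands an electronic interaction energy of -35.8 kcal/mol between the two distorted partners at the transition state at B3LYP-D3(BJ)/def2-SVP in the gas phase. How high, then, is the step? The calculation gives a barrier of 19.5 kcal/mol in free energy (harmonic, 1 atm) above the separated molecules at B3LYP-D3(BJ)/def2-TZVP//B3LYP-D3(BJ)/def2-SVP in the gas phase. Where does it end? The computed profile closes with a reaction energy of -13.7 kcal/mol in free energy (harmonic, 1 atm) between the separate, relaxed molecules of the two sides at B3LYP-D3(BJ)/def2-TZVP//B3LYP-D3(BJ)/def2-SVP in the gas phase. This step's reaction energy is better taken from ωB97M-V/def2-TZVP, which on the same geometries gives -23.3 kcal/mol in free energy.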